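How far apart do the two computed barriers of the step below lie, where does the step stand among its like, and what allowance does that give for a next step of the class?

In `[H]/N=[CH:4]/[C:6](O)=[CH:9]\O>>N=[C:4]=[C:6](O)[CH2:9]O`, C4 carries H4 and an imine nitrogen with a hydrogen of its own, C6 carries a hydroxyl group, and C9 carries a hydroxyl group and one hydrogen. The steps classed with this one are steps that start from one molecule, taken from a public data set and computed anew; they share one pattern of bonds with it: a carbon-hydrogen bond forms, a carbon-hydrogen bond breaks, a carbon-carbon single bond becomes a double bond and a carbon-carbon double bond becomes a single bond. For the class it counts which bonds change and which of them share an atom, nothing else in the molecule; no member has more than 8 non-hydrogen atoms.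

The reactant is an open chain of three carbons with the imine at one end; C6 and C9 share the carbon-carbon double bond, and the hydroxyl group on each of them makes this part an enediol. H4 passes from C4 to C9, with C6 between them: the C4-H4 bond breaks and the C9-H4 bond forms. C6-C4 rises to a double bond, and C6-C9 drops to a single bond. At the saddle point the reacting atoms C4, C6, C9 and H4 form a ring of four atoms. New in the product is a ketenimine: C4 bears double bonds to nitrogen and to C6 and carries no hydrogen, and C9 is now a saturated carbon bearing two hydrogens and its hydroxyl group.

The geometries come from B3LYP-D3(BJ)/def2-SVP; the barriers, electronic energies in the gas phase, count from the minimum at the reactant end of the path. This step's barrier is 85.1 kcal/mol at M06-2X/def2-TZVP and 84.1 kcal/mol at ωB97M-V/def2-TZVP: it moves by -1.0 kcal/mol. Over 194 steps of the class, computed alike, that change has a median of -1.3 kcal/mol; its middle eight tenths run from -1.9 kcal/mol to -0.7 kcal/mol: this step lies inside that span. For a next step of this class computed alike, add the class's median to its barrier at M06-2X/def2-TZVP and allow 0.6 kcal/mol either way for the barrier at ωB97M-V/def2-TZVP: of the steps counted, eight of ten or more bear that out. This step's own barriers, 85.1 kcal/mol at M06-2X/def2-TZVP and 84.1 kcal/mol at ωB97M-V/def2-TZVP, differ by 1.0 kcal/mol; with the median added the sum reads 83.8 kcal/mol and misses by 0.3 kcal/mol: within the allowance. This step is one of the 194 steps counted.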